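`F[C:9]1=[C:5](Cl)[CH2:6][C:4](=[O:8])[CH2:1]1>>[O+:8]#[C-:4].F[C:9](=[CH2:1])[C:5](Cl)=[CH2:6]`

`Cl[C:9]1=[C:5](Cl)[CH2:6][C:4](=[O:8])[CH2:1]1>>[O+:8]#[C-:4].Cl[C:9](=[CH2:1])[C:5](Cl)=[CH2:6]`

The two reactions shown share their class: either one, taken from left to right as drawn, is a cheletropic loss of carbon monoxide from a cyclic ketone to a diene.

In the fluoro member and the chloro member alike, the left-hand side is one molecule, a five-membered ring ketone with a carbon-carbon double bond in the ring, and the right-hand side is two molecules, carbon monoxide and an open-chain diene. The carbonyl carbon C4 is joined in the ring to C1 and C6. On the right both of those links are gone: C1-C4 breaks, C6-C4 breaks, and C4 stands with O8 alone as carbon monoxide. The ring double bond C9-C5 drops to a single bond and C4-O8 rises from a double to a triple bond, while C1-C9 and C5-C6 each rise to a double bond, and these are the two new double bonds of the diene. The one group that changes is on C9: fluorine in the fluoro member, chlorine in the chloro member. On both sides it sits on C9, an atom whose own bonds change, and C9 is next to C1, one of the two carbons that lose their bond to C4.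

The level B3LYP-D3(BJ)/def2-SVP and electronic energy are common to the four reaction energies; the four numbers rest on the structures optimised in the gas phase; right-hand side less left-hand side, taken between the separate, relaxed molecules of the two sides: that is either member's reaction energy; which member has the lower, that is the more negative, reaction energy is said only for differences above 1.0 kcal/mol.

In the gas phase the fluoro member shows a reaction energy of 26.1 kcal/mol, the chloro member one of 29.4 kcal/mol; the fluoro member's reaction energy is the lower of the two, by 3.3 kcal/mol.

The fluoro member has a reaction energy of 28.7 kcal/mol in a conductor-like polarizable continuum model of acetonitrile, the chloro member one of 32.0 kcal/mol; the fluoro member's reaction energy is the lower of the two, by 3.3 kcal/mol.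

Subtracting the fluoro member's reaction energy from the chloro member's gives the energy of a formal exchange: the chloro member's reaction forwards, the fluoro member's backwards.

From the gas phase to the conductor-like model of acetonitrile, +2.6 kcal/mol is the shift of the fluoro member's reaction energy and +2.6 kcal/mol that of the chloro member's; the difference is +3.3 kcal/mol both times: unchanged to the tenth.

The count for this class covers 320 pairs built from 264 reactions: the median shift of a reaction energy is 2.3 kcal/mol in size, the median change of a difference 0.4 kcal/mol; eight in ten differences change by 0.9 kcal/mol or less; a lower member can be named in the gas phase in 192 pairs: in the conductor-like model of acetonitrile the same member is lower in 175, the other in none, and the call is too close in 17; this pair is part of that count.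

Given a further pair from this class, no correction is applied: the difference in the gas phase is taken over in the conductor-like model of acetonitrile, and eight times out of ten that misses by 0.9 kcal/mol or less; the ranking is kept in 175 of 192 ranked pairs; single reaction energies are shifted at least twice as much, 2.3 kcal/mol against 0.4 kcal/mol in the median; agreement between the two settings is counted; the accuracy of the continuum model is a separate matter.

The rule holds exactly here: the difference is the same to the tenth at both settings; and the fluoro member keeps the lower reaction energy from the gas phase to the conductor-like model of acetonitrile.

How often such an estimate holds was counted on some computed cases of the class; for further cases it may hold less often.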